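`Fc1ccccc1[C:7]#[N+:5][O-:3].C[C:4](C)=[CH2:8]`

The bonds to be made are C7-C8 and O3-C4, and the reaction as drawn is `Fc1ccccc1[C:7]#[N+:5][O-:3].C[C:4](C)=[CH2:8]>>C[C:4]1(C)[O:3][N:5]=[C:7](c2ccccc2F)[CH2:8]1`. The step drawn here, read from left to right, is a 1,3-dipolar cycloaddition of a nitrile oxide to an alkene. The nitrile oxide `[O-:3][N+:5]#[C:7]c1ccccc1F` has C7 triply bonded to N5, a formal positive charge on N5 and a formal negative charge on O3. C7 also bears a phenyl ring with fluorine on the ring carbon next to the point of attachment. The alkene `[CH2:8]=[C:4](C)C` is isobutene: C8 is a terminal methylene carbon, double-bonded to C4, and C4 carries two methyl groups. C7-C8 joins the carbon of the nitrile oxide to the methylene end of the alkene, and O3-C4 joins the oxygen to the carbon with the methyl groups. C8-C4 drops to a single bond, and C7-N5 drops to a double bond. The product `C[C:4]1(C)[CH2:8][C:7](c2ccccc2F)=[N:5][O:3]1` carries no formal charge; its ring has five atoms, O3, N5, C7, C8 and C4. One level serves throughout, B3LYP-D3(BJ)/def2-SVP, and the energies are electronic; every structure stays as optimised in the gas phase; a solvent model changes the energy alone; a barrier is counted from the separated molecules. For this step a barrier of 8.6 kcal/mol in the gas phase stands beside one of 9.8 kcal/mol in a conductor-like polarizable continuum model of acetonitrile: the change of medium shifts the barrier by +1.2 kcal/mol. Taking the 1,540 counted steps of the class together, the shift of the barrier has +1.6 kcal/mol as its median and +0.8 kcal/mol to +3.0 kcal/mol as the span of eight in ten; this step belongs to those counted and lies within that span. When a further step of the class is taken up, the barrier in the gas phase plus 1.6 kcal/mol serves as the estimate of the one in the conductor-like model of acetonitrile, in most cases within 1.4 kcal/mol, the farthest that the span runs from its median; the margin tells how well the one medium's barrier can stand in for the other's, nothing on the continuum model's accuracy; more than half of the median shift is margin here (1.4 kcal/mol of 1.6 kcal/mol): the direction carries to a further step, the size much less so. For the step at hand, 8.6 kcal/mol plus 1.6 kcal/mol gives 10.2 kcal/mol; the barrier computed in the conductor-like model of acetonitrile is 9.8 kcal/mol, and that leaves 0.4 kcal/mol, inside the margin; the barrier in the gas phase, left as it is, lies 1.2 kcal/mol from the value computed in the conductor-like model of acetonitrile.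

How often such an estimate holds was counted on some computed cases of the class; for further cases it may hold less often.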